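`c1ccc([N+:2](=[CH2:3])[O-:1])cc1.CO[CH:4]=[CH2:9]>>CO[C@H:4]1[CH2:3][N:2](c2ccccc2)[O:1][CH2:9]1`

`COC(=O)C[N+:2](=[CH2:3])[O-:1].CO[CH:4]=[CH2:9]>>COC(=O)C[N:2]1[CH2:3][C@H:4](OC)[CH2:9][O:1]1`

Taken from left to right as drawn, the one reaction is a 1,3-dipolar cycloaddition of a nitrone to an alkene and so is the other.

The one change between the two structures is the group on N2: the phenyl member has a phenyl ring there, and the (methoxycarbonyl)methyl member has a methylene carrying a methyl ester. Each left-hand side holds two molecules. One is the nitrone, in which N2 bears a plus charge, a double bond to the methylene carbon C3 and a single bond to O1, and O1 bears a minus charge. The other, the same molecule in both members, is an alkene with the double bond C4-C9 and a methoxy group on C4. Each right-hand side holds one neutral molecule, with a five-membered ring running N2, C3, C4, C9, O1. That ring has two new bonds, C3-C4 and O1-C9. On the right, C3-N2 drops to a single bond and C4-C9 drops to a single bond, and the formal charges on N2 and O1 are gone. The changed group stands on N2 on both sides, and N2 is itself an atom whose bonds change. The phenyl ring is joined to N2 directly through a ring carbon. In the (methoxycarbonyl)methyl member, the methylene stands on N2 and lies between N2 and the ester group.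

A difference of 1.0 kcal/mol or less is too close to call; above that, the lower reaction energy is the more negative or less positive one; only the kind of energy changes; level and medium stay B3LYP-D3(BJ)/def2-SVP and the gas phase; both reaction energies are defined alike: the difference between the separate, relaxed molecules of the two sides, with the left-hand side subtracted; structures are not part of the comparison: reactants and products are those of B3LYP-D3(BJ)/def2-SVP, and so are the harmonic frequencies; the conditions behind a free energy are an ideal gas at 1 atm for each molecule, and 298.15 K; two molecules end as one in both reactions: translation and rotation are given up for vibration, a loss of entropy that the free energy counts and the electronic energy does not. The phenyl member's reaction energy in electronic energy amounts to -31.3 kcal/mol, the (methoxycarbonyl)methyl member's to -30.0 kcal/mol: the phenyl member is lower in reaction energy by 1.3 kcal/mol. The reaction energies in free energy are -14.8 kcal/mol (the phenyl member) and -13.2 kcal/mol (the (methoxycarbonyl)methyl member); the difference comes to 1.6 kcal/mol, and the lower value belongs to the phenyl member. The difference, the (methoxycarbonyl)methyl member's reaction energy less the phenyl member's, is itself a reaction energy: that of a formal exchange, the (methoxycarbonyl)methyl member's reaction run forwards and the phenyl member's run backwards. From electronic energy to free energy, +16.5 kcal/mol is the shift of the phenyl member's reaction energy and +16.8 kcal/mol that of the (methoxycarbonyl)methyl member's; the difference was +1.3 kcal/mol and becomes +1.6 kcal/mol: a change of 0.3 kcal/mol. Within the class (286 counted pairs from 353 reactions), a reaction energy shifts by 17.5 kcal/mol in the median, a difference by 0.5 kcal/mol (sizes only); eight in ten differences change by 1.0 kcal/mol at most; a lower member is named in electronic energy in 195 pairs; in free energy that member stays lower in 174, gives way in none, and the call is too close in 21; this pair was itself counted. On a further pair from this class, the difference in free energy can be put equal to the one in electronic energy, a rule that is off by 1.0 kcal/mol or less eight times out of ten; the lower member stays the lower in 174 of 195 pairs that can be ranked; the 0.5 kcal/mol of a difference compares with 17.5 kcal/mol for a reaction energy on its own: at least double; agreement between the two settings is counted; the accuracy of the harmonic treatment is a separate matter. This pair's own difference changes by 0.3 kcal/mol between the two settings, within the rule's 1.0 kcal/mol; the phenyl member stays the lower member, in electronic energy and in free energy.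

How often such an estimate holds was counted on some computed cases of the class; for further cases it may hold less often.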